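The question: for the step `FC(F)(F)c1ccc(-c2cc[n:2]cc2)cc1.[CH2:1]1[O:6][O:3]1>>FC(F)(F)c1ccc(-c2cc[n+:2]([O-:6])cc2)cc1.[CH2:1]=[O:3]`, which bonds change, and what does the calculation give for this step and for a further step of its class?

The step drawn here, read from left to right, is an oxidation of a pyridine at nitrogen to its N-oxide by a dioxirane.

The bond to be made is N2-O6; the bonds to be broken are O6-O3 and O6-C1. On the left stand two molecules. The first, `FC(F)(F)c1ccc(-c2cc[n:2]cc2)cc1`, is a pyridine that carries a benzene ring at the carbon opposite its nitrogen, and that benzene ring carries a trifluoromethyl group at the carbon opposite the link between the two rings. Its reacting atom is N2, a ring nitrogen bonded to two ring carbons and to nothing else, with no formal charge. The second molecule, `[CH2:1]1[O:6][O:3]1`, is the dioxirane, a three-membered ring built from a methylene carbon and two oxygen atoms. In this ring C1 is bonded to both O6 and O3, and O6 is bonded to O3. O6 passes from this ring to N2. On the right stand two molecules as well. In the first, `[O-:6][n+:2]1ccc(-c2ccc(C(F)(F)F)cc2)cc1`, N2 has three bonded neighbours and a formal positive charge, and O6 is bonded to N2 alone and has a formal negative charge. These two formal charges sit on neighbouring atoms, and the molecule as a whole is neutral. The second product, `[CH2:1]=[O:3]`, is formaldehyde, which holds C1 and O3. O3-C1, drawn single in the ring, rises to a double bond.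

One set of geometries, optimised at B3LYP-D3(BJ)/def2-SVP, serves both levels; all energies are electronic energies in the gas phase; reaction energies are differences between the separate, relaxed molecules of the two sides. For this step the calculation gives a reaction energy of -34.2 kcal/mol at B3LYP/def2-SVP and of -34.9 kcal/mol at B3LYP-D3(BJ)/def2-SVP; the shift is -0.7 kcal/mol. In this class, with 36 steps counted, the same change of level shifts the reaction energy by -0.7 kcal/mol in the median, by -1.3 kcal/mol to -0.3 kcal/mol in eight of ten; not among those counted, this step lies inside that span. With a further step of this class in hand, the class's rule gives that step's reaction energy at B3LYP-D3(BJ)/def2-SVP as the one at B3LYP/def2-SVP less 0.7 kcal/mol, usually to within 0.6 kcal/mol, that span's farthest reach from its median; the margin tells how well the one level can stand in for the other in this class, not how accurate either is; a margin of more than half the median (0.6 kcal/mol on 0.7 kcal/mol) leaves the sign of the shift settled in eight cases of ten and its size open between -1.3 kcal/mol and -0.3 kcal/mol: what carries over is which way, not how far. Worked on this step, -34.2 kcal/mol less 0.7 kcal/mol makes -34.9 kcal/mol: the value at B3LYP-D3(BJ)/def2-SVP, to the tenth; without the median shift the two values lie 0.7 kcal/mol apart.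

How often such an estimate holds was counted on some computed cases of the class; for further cases it may hold less often.

On the same geometries the more reliable ωB97M-V/def2-TZVP gives this step a reaction energy of -27.1 kcal/mol.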